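Start with the groups around the reacting atoms, and read them off the reaction as drawn: `CCC/[C:7](=[N:5]\CC)[N:3](C)[C:6](C)=O>>CCC/[C:7]([N:5](CC)[C:6](C)=O)=[N:3]\C`. As drawn, from left to right, this step is a 1,3-shift of an acyl group between the two nitrogens of an amidine.

What do you see on the left, in `CCC/[C:7](=[N:5]\CC)[N:3](C)[C:6](C)=O`? Take C7, the carbon that joins the two nitrogens. It bears a propyl group, a double bond to N5 and a single bond to N3. Now look at the two nitrogens. N5 carries an ethyl group and has no carbonyl group on it. N3 has three single bonds: one to C7, one to a methyl group and one to C6. And what is C6? It is the carbonyl carbon of an acetyl group, bearing a methyl group and a doubly bonded oxygen. Neither nitrogen carries a hydrogen, and the molecule contains no ring.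

Which bonds have to change? One bond forms and one breaks, and both of them end at C6. C6-N5 forms. C6-N3 breaks. Two further bonds change their order, and both of them end at C7. N3-C7 rises to a double bond. C7-N5 drops to a single bond. Notice that the carbon-oxygen double bond of the acetyl group appears on both sides of the arrow, and so does the bond from C6 to its methyl group.

What is new in `CCC/[C:7](=[N:3]\C)[N:5](CC)[C:6](C)=O`, then? N5 now has three single bonds, to C7, to its ethyl group and to the acetyl group, and N3 bears its methyl group and a double bond to C7.

Both barriers are electronic energies in the gas phase, counted from the reactant at its lowest located minimum, on geometries from B3LYP-D3(BJ)/def2-SVP. Between B3LYP/def2-SVP and B3LYP-D3(BJ)/def2-SVP this step's barrier moves by -0.8 kcal/mol: from 30.7 kcal/mol to 29.9 kcal/mol. The 49 steps of its class computed alike show +0.1 kcal/mol in the median for that change, eight of ten between -0.8 kcal/mol and +0.8 kcal/mol: this step lies at the lower edge of that span. A small median move, +0.1 kcal/mol: what counts on a next step of this class computed alike is the allowance, 0.9 kcal/mol around the barrier at B3LYP/def2-SVP with the median added: it held in eight of ten or more of these steps. On this step itself 30.7 kcal/mol with the median added gives 30.8 kcal/mol, 0.9 kcal/mol from the 29.9 kcal/mol at B3LYP-D3(BJ)/def2-SVP: within that allowance; with nothing added the two barriers lie 0.8 kcal/mol apart; this step is itself among the 49 steps counted.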